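How close did a forecast made from the drawn structures alone come to the barrier and the transition state of this reaction?

Start with what the forecaster could see, and what it could not. It had the structures and the list of bonds that change, and it had no number from the calculation. Partner A is `C[c:10]1[n:8][cH:6][cH:4][n:2][n:7]1`, which bears N2, C4, C6, N7, N8 and C10, and partner B is `[CH2:5]=[CH:3]C1CC1`, which bears C3 and C5. The ring of partner A has six atoms, three of them nitrogen (N2, N7 and N8), and a methyl group stands on C10. In partner B, C3 carries the cyclopropyl group and is double-bonded to the terminal C5. Two bonds form, C10-C5 and C4-C3.

The forecaster reasoned that the three ring nitrogens would leave the ring short of electrons, so the electron flow should run from the alkene into partner A. It reasoned that C5 should attack C10, the ring carbon between two nitrogens. The forecaster thought the cyclopropyl group would stabilise the partial positive charge left on C3. It expected C10-C5 to be well advanced while C4-C3 should still be long. The forecaster guessed a length for each bond on that footing. It thought the methyl group on C10 would make no net difference to the barrier. The forecaster reasoned that two neutral molecules joining should pay an entropy cost, so the free-energy barrier should stand clearly above the electronic one. The forecaster judged that the transition state would be early since one bond would be only slightly engaged and the ring only partly disturbed.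

Now to the calculation. Energies are given in free energy (harmonic, 1 M) at PBE0-D3(BJ)/def2-TZVP//B3LYP-D3(BJ)/def2-SVP in the gas phase, unless something else is named, and a barrier is counted from the separated molecules. The saddle point has a single imaginary frequency of 497i cm-1, and along the path the bonds change in one stage. Across the whole step, the calculation puts a reaction energy of -2.2 kcal/mol in free energy (harmonic, 1 M) between the separate, relaxed molecules of the two sides at PBE0-D3(BJ)/def2-TZVP//B3LYP-D3(BJ)/def2-SVP in the gas phase. Split into its parts, the 24.8 kcal/mol of electronic energy to distort partner A, the 12.3 kcal/mol of electronic energy to distort partner B and the electronic interaction energy of -20.4 kcal/mol between them add up to the barrier of 16.7 kcal/mol in electronic energy above the separated molecules at B3LYP-D3(BJ)/def2-SVP in the gas phase. The step then carries a 29.8 kcal/mol barrier in free energy (harmonic, 1 M) above the separated molecules at PBE0-D3(BJ)/def2-TZVP//B3LYP-D3(BJ)/def2-SVP in the gas phase. The blind forecast of 28.5 kcal/mol for the barrier in free energy (harmonic, 1 M) above the separated molecules at PBE0-D3(BJ)/def2-TZVP//B3LYP-D3(BJ)/def2-SVP in the gas phase lies 1.3 kcal/mol under the calculated value and counts as a hit.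

Next comes the geometry of the saddle point. The optimised structure has C10-C5 at 2.07 Å at the transition state. The forecast of 2.15 Å for C10-C5 is 0.08 Å longer than the calculated value and counts as a hit. The same structure has C4-C3 at 2.18 Å. The forecast of 2.65 Å for C4-C3 is 0.47 Å longer than the calculated value.

What about the electrons? Between the frontier orbitals of the two partners, the gap from the HOMO of partner A to the LUMO of partner B at B3LYP-D3(BJ)/def2-SVP, 6.8 eV, is larger than the gap from the HOMO of partner B to the LUMO of partner A at B3LYP-D3(BJ)/def2-SVP, 4.4 eV. Bond orders are Wiberg bond orders in the IAO basis and charges are IAO charges, at B3LYP-D3(BJ)/def2-SVP. In this picture of the saddle point, partner B has given up 0.11 e of charge at the transition state.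

That leaves the question of how far the bonds have come. The two new bonds appear as C10-C5 with a bond order of 0.43 at the transition state and C4-C3 with a bond order of 0.37. Within the ring, the calculation has N7-N2 with a bond order of 1.64 and N8-C6 with a bond order of 1.63. The old double bond of partner B stands as C5-C3 with a bond order of 1.44. C10-C5 has covered 46% of the way to its product bond order, and C4-C3 has covered 40% of the way to its product bond order. On average the two forming bonds stand at 43% of their change in bond order. The blind forecast that the transition state would be early does not hold: the transition state is central.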